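What happens to this chain with its two trifluoromethyl groups when it closes into rings, and how high is the barrier?

Read the groups on the reacting carbons off the reaction as drawn: `FC(F)(F)[C:6](=[CH2:2])/[CH:8]=[CH:3]/CCC/[CH:5]=[CH:7]/C(F)(F)F>>FC(F)(F)[C:6]1=[CH:8][C@H:3]2CCC[C@H:5]2[C@H:7](C(F)(F)F)[CH2:2]1`. C6 carries a trifluoromethyl group, and C7 carries a second one. C6 is double-bonded to the methylene end C2 and single-bonded to C8, and C8 is double-bonded to C3. Three methylene groups link C3 to C5, and C5 is double-bonded to C7.

As drawn, from left to right, this step is an intramolecular Diels-Alder reaction.

C2-C7 and C3-C5 form. C6-C8 rises to a double bond, while C2-C6, C8-C3 and C7-C5 each drop to a single bond. The product as drawn holds a six-membered ring fused to a five-membered ring.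

Now let me tell you how a forecaster reasoned from these structures alone. The forecaster reasoned that a trifluoromethyl group on both reacting halves would keep the frontier-orbital gap from narrowing, and it expected a barrier above that of a simple tethered triene. The forecaster argued that the tether would hold C3 and C5 near each other, and it expected C3-C5 to change before C2-C7. The forecaster concluded that both bonds would develop across a single saddle in one stage. The forecaster judged that such a pairing and such a barrier would make the transition state central.

We can take those ideas one at a time along the path. Barriers are counted from the minimum at the reactant end of the path; unless something else is named they are given in electronic energy, in the gas phase, at B3LYP-D3(BJ)/def2-SVP. The bond orders are of Wiberg's kind, in the IAO basis.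

Start by watching C2-C7 and C3-C5: 24% into the stretch of the path in which the bonds change, the electronic energy at B3LYP-D3(BJ)/def2-SVP in the gas phase stands at 14.6 kcal/mol above the minimum at the reactant end of the path; C2-C7 is 2.49 Å long (bond order 0.13), C3-C5 is 2.54 Å long (0.11).

How high does the path go? The calculation gives a barrier in electronic energy above the minimum at the reactant end of the path at B3LYP-D3(BJ)/def2-SVP in the gas phase that comes to 18.7 kcal/mol. Beside it stands a barrier in electronic energy above the minimum at the reactant end of the path at ωB97M-V/def2-TZVP//B3LYP-D3(BJ)/def2-SVP in the gas phase that comes to 23.5 kcal/mol. On the height, the blind forecast of 28.0 kcal/mol for the barrier in electronic energy above the minimum at the reactant end of the path at B3LYP-D3(BJ)/def2-SVP in the gas phase lies 9.3 kcal/mol over the calculated value.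

Where does the transition state lie? The transition state lies at 46% of the stretch of the path in which the bonds change. The ring fusion at that saddle point is cis. Concerning its position, the blind forecast that the transition state would be central does not hold: judged by how far the bond changes have come, the transition state is early. The forecast that the path would run in one stage holds: the path runs in one stage.

Do C2-C7 and C3-C5 change together or one after the other? The forecast that C3-C5 would change before C2-C7 along the path stays open: the calculation does not settle it. C2-C7 is half changed at 54% of the stretch of the path in which the bonds change, and C3-C5 is half changed at 58% of that stretch.

Now look at C2-C7 and C3-C5 once more: 99% into the stretch of the path in which the bonds change, the electronic energy at B3LYP-D3(BJ)/def2-SVP in the gas phase stands at 20.9 kcal/mol below the minimum at the reactant end of the path; C2-C7 is 1.61 Å long (bond order 0.95), C3-C5 is 1.72 Å long (0.91).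

The point at 99% of that stretch is not the path's end: its energy stands 18.5 kcal/mol above the minimum at the product end of the path. The step has a reaction energy of -39.4 kcal/mol in electronic energy between the minima at the two ends of the path at B3LYP-D3(BJ)/def2-SVP in the gas phase.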